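A: Look at the atoms that react in `NC(=O)[C:6](COC/[CH:5]=[CH:1]/[CH:2]=[CH2:3])=[CH2:7]>>NC(=O)[C@@:6]12COC[C@@H:5]1[CH:1]=[CH:2][CH2:3][CH2:7]2`. C6 bears the amide group and the methylene end C7. C5 bears one hydrogen and ends the diene C3, C2, C1, C5. A chain of methylene, oxygen and methylene links C5 to C6.

B: Which bonds have to change?

A: C3-C7 forms and C5-C6 forms. C2-C1 rises to a double bond, C3-C2 drops to a single bond, C1-C5 drops to a single bond, and C7-C6 drops to a single bond.

A: As drawn, from left to right, this step is an intramolecular Diels-Alder reaction.

B: How high is the barrier, then? And which of its several numbers are we quoting?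

A: Take one convention for a start: the level is ωB97M-V/def2-TZVP//B3LYP-D3(BJ)/def2-SVP in the gas phase, the energies are given in electronic energy and a barrier is counted from the reactant at its lowest located minimum, unless something else is named. The calculation places the saddle point at a 21.3 kcal/mol barrier above the reactant at its lowest located minimum, in electronic energy at ωB97M-V/def2-TZVP//B3LYP-D3(BJ)/def2-SVP in the gas phase.

B: What happens once we include zero-point energy?

A: The barrier becomes a 22.4 kcal/mol barrier above the reactant at its lowest located minimum, in electronic energy with zero-point energy at ωB97M-V/def2-TZVP//B3LYP-D3(BJ)/def2-SVP in the gas phase.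

B: And enthalpy?

A: That kind of energy yields a 20.9 kcal/mol barrier above the reactant at its lowest located minimum, in enthalpy at ωB97M-V/def2-TZVP//B3LYP-D3(BJ)/def2-SVP in the gas phase. For comparison, the barrier, counted from the reactant at its lowest located minimum, moves by 0.4 kcal/mol when enthalpy takes the place of electronic energy at B3LYP-D3(BJ)/def2-SVP in the gas phase: the two values count as about the same.

B: Free energy is the next kind. What exactly is the free energy of activation?

A: It is the quantity in the exponent of a rate constant: the reversible work of bringing the reactant to the saddle point. This step has a 25.6 kcal/mol barrier above the reactant at its lowest located minimum, in free energy (harmonic, 1 atm) at ωB97M-V/def2-TZVP//B3LYP-D3(BJ)/def2-SVP in the gas phase. Beside that, the barrier, counted from the reactant at its lowest located minimum, rises by 4.3 kcal/mol when free energy (harmonic, 1 atm) takes the place of electronic energy at B3LYP-D3(BJ)/def2-SVP in the gas phase.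

B: What about the treatment of the low modes?

A: Here the step shows a 24.5 kcal/mol barrier above the reactant at its lowest located minimum, in free energy (low modes after Grimme, 1 atm) at ωB97M-V/def2-TZVP//B3LYP-D3(BJ)/def2-SVP in the gas phase. In the same comparison, the barrier, counted from the reactant at its lowest located minimum, rises by 3.2 kcal/mol when free energy (low modes after Grimme, 1 atm) takes the place of electronic energy at B3LYP-D3(BJ)/def2-SVP in the gas phase.

B: And the standard state?

A: The other standard state gives a 25.6 kcal/mol barrier above the reactant at its lowest located minimum, in free energy (harmonic, 1 M) at ωB97M-V/def2-TZVP//B3LYP-D3(BJ)/def2-SVP in the gas phase. Its counterpart for the low modes is a 24.5 kcal/mol barrier above the reactant at its lowest located minimum, in free energy (low modes after Grimme, 1 M) at ωB97M-V/def2-TZVP//B3LYP-D3(BJ)/def2-SVP in the gas phase.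

B: Now keep the structures and change the level. What comes out?

A: Set side by side, on the geometries optimised at B3LYP-D3(BJ)/def2-SVP, the saddle point's and those of the minima on both sides, the barrier in electronic energy above the reactant at its lowest located minimum in the gas phase comes to 16.5 kcal/mol at B3LYP-D3(BJ)/def2-SVP, 17.9 kcal/mol at M06-2X/6-31G(d), 20.4 kcal/mol at ωB97X-D/def2-SVP, 22.8 kcal/mol at ωB97X-D/def2-TZVP and 21.3 kcal/mol at ωB97M-V/def2-TZVP.

B: How does each stand against the level of the geometries?

A: Taking them in turn, with B3LYP-D3(BJ)/def2-SVP as the reference, M06-2X/6-31G(d)//B3LYP-D3(BJ)/def2-SVP gives a barrier, counted from the reactant at its lowest located minimum, that is 1.4 kcal/mol higher, in electronic energy in the gas phase. Then, with B3LYP-D3(BJ)/def2-SVP as the reference, ωB97X-D/def2-SVP//B3LYP-D3(BJ)/def2-SVP gives a barrier, counted from the reactant at its lowest located minimum, that is 3.9 kcal/mol higher, in electronic energy in the gas phase. And with B3LYP-D3(BJ)/def2-SVP as the reference, ωB97X-D/def2-TZVP//B3LYP-D3(BJ)/def2-SVP gives a barrier, counted from the reactant at its lowest located minimum, that is 6.3 kcal/mol higher, in electronic energy in the gas phase.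

B: Where does the step lead? The product `NC(=O)[C@]12CCC=C[C@H]1COC2` has a six-membered carbon ring fused to a five-membered ring that holds the oxygen.

A: The path has a -35.7 kcal/mol reaction energy between the minima at the two ends of the path, in electronic energy at B3LYP-D3(BJ)/def2-SVP in the gas phase. The step has a -40.5 kcal/mol reaction energy between the minima at the two ends of the path, in electronic energy at ωB97M-V/def2-TZVP//B3LYP-D3(BJ)/def2-SVP in the gas phase.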